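`C[Si](C)(C)[C@:1]1(C)[CH:4]=[CH:9][O:6]1>>C[Si](C)(C)/[C:1](C)=[CH:4]\[CH:9]=[O:6]`

`C[C@@:1]1(C(F)F)[CH:4]=[CH:9][O:6]1>>C/[C:1](C(F)F)=[CH:4]/[CH:9]=[O:6]`

Taken from left to right as drawn, the one reaction is a four-electron ring opening of a 2H-oxete and so is the other.

What stays the same in both: the left-hand side is a four-membered ring holding one oxygen and one carbon-carbon double bond, and the right-hand side is an open chain in which a carbon-carbon double bond is joined to an aldehyde group. On the left, the ring runs C1, C4, C9, O6 and back to C1, with the double bond between C4 and C9 and a methyl group on C1. For both members, O6-C1 breaks, C4-C1 rises to a double bond, O6-C9 rises to a double bond, and C9-C4 drops to a single bond. The changed group is the other substituent on C1: trimethylsilyl in the trimethylsilyl member, bonded through silicon, and difluoromethyl in the difluoromethyl member. On each side it sits directly on C1, an atom whose bonds change.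

Either member's reaction energy is a difference between the reactant and the product, each at its lowest located minimum: right-hand side less left-hand side; a difference of 1.0 kcal/mol or less is too close to call; above that, the lower reaction energy is the more negative or less positive one; reactants and products keep the structures optimised at B3LYP-D3(BJ)/def2-SVP, at whichever level their energy is computed; gas phase and electronic energy are common to the four reaction energies.

At M06-2X/def2-TZVP the reaction energy of the trimethylsilyl member is -23.2 kcal/mol and that of the difluoromethyl member -19.1 kcal/mol; the trimethylsilyl member's reaction energy is the lower of the two, by 4.1 kcal/mol.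

Taken at ωB97M-V/def2-TZVP, the reaction energy is -23.1 kcal/mol in the trimethylsilyl member's case and -19.4 kcal/mol in the difluoromethyl member's: a difference of 3.7 kcal/mol, and the trimethylsilyl member lies lower.

Subtracting the trimethylsilyl member's reaction energy from the difluoromethyl member's gives the energy of a formal exchange: the difluoromethyl member's reaction forwards, the trimethylsilyl member's backwards.

The trimethylsilyl member's reaction energy shifts by +0.1 kcal/mol between M06-2X/def2-TZVP and ωB97M-V/def2-TZVP; the difluoromethyl member's shifts by -0.3 kcal/mol; with its sign, the difference is +4.1 kcal/mol before and +3.7 kcal/mol after the change, 0.4 kcal/mol apart.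

For this class the count runs over 368 pairs, which draw on 264 reactions: the median shift of a reaction energy is 0.3 kcal/mol in size, the median change of a difference 0.4 kcal/mol; eight in ten differences change by 0.8 kcal/mol or less; a lower member is named at M06-2X/def2-TZVP in 296 pairs; at ωB97M-V/def2-TZVP that member stays lower in 280, gives way in none, and the call is too close in 16; this pair is part of that count.

Given a further pair from this class, carry the difference at M06-2X/def2-TZVP over unchanged; eight times out of ten the difference at ωB97M-V/def2-TZVP lies within 0.8 kcal/mol of that; of the 296 ranked pairs the ranking survives in 280; in this class one reaction energy alone shifts no more than a difference changes: 0.3 kcal/mol against 0.4 kcal/mol in the median; agreement between the two settings is counted; the accuracy of either level is a separate matter.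

The rule, applied to this pair, misses by 0.4 kcal/mol, within the 0.8 kcal/mol allowed; and the trimethylsilyl member keeps the lower reaction energy from M06-2X/def2-TZVP to ωB97M-V/def2-TZVP.

How often such an estimate holds was counted on some computed cases of the class; for further cases it may hold less often.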